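`[Pd:6]([Cl:5])([C@@H:4](C(=O)OC)[CH2:1]c1cncc(O[C@H]2CCNC2)c1)<-[P:3](c1ccccc1)(c1ccccc1)c1ccccc1`

The organic partner in your question is an alkyl chain held to Pd6 through C4, with a methyl ester on C4 and, on C1, a pyridine ring whose ether oxygen leads to a pyrrolidine ring. Here is the step: `[Pd:6]([Cl:5])([C@@H:4](C(=O)OC)[CH2:1]c1cncc(O[C@H]2CCNC2)c1)<-[P:3](c1ccccc1)(c1ccccc1)c1ccccc1>>[PdH:6]<-1(<-[P:3](c2ccccc2)(c2ccccc2)c2ccccc2)(<-[CH:4](C(=O)OC)=[CH:1]1c1cc(O[C@@H]2CNCC2)cnc1)[Cl:5]`. The step is the loss of a beta hydrogen from a palladium alkyl to the metal. The ligands on Pd6 at the start include triphenylphosphine and chloride. A neural network potential named OrbMol v2 gave both energies and geometries. At the start H1 and C1 are held by Pd6 in an agostic contact, which the drawing does not show. By the drawing, Pd6-H1 forms, and C1-H1 breaks; C1 joins Pd6 as part of the bound alkene. This is a single step of the cycle, from a complex treated as formed. At the start C4 stands across Pd6 from P3, at the end the former H1 from Cl5, and no rearranged form was calculated. The bound alkene ends with its two groups on opposite sides of the double bond.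

A forecaster was given the structures, the kind of step and a remark on the starting form, and no number. The forecaster reasoned that the start already stood well along the path: the agostic contact filled the open site on the metal, the C1-H1 bond was already stretched, and no ligand had to leave first. Moving H1 onto an electrophilic metal, opposite a weakly donating chloride, looked cheap, while C4 and C1 tightened into a side-on double bond. The ester on C4 gave the alkyl an enolate-like character and a strong bond to Pd6, which added a little to the cost; the pyridine ring on C1 weakened the breaking bond and conjugated with the new alkene, which took some away, and the far ring hardly counted. Losing that strong metal-alkyl bond still seemed to outweigh the good placing of the hydride and the back-donation into the electron-poor alkene opposite P3, which pointed to a mildly uphill step behind a small barrier. The saddle was pictured as late and near the product in energy, with the hydride bond almost formed and C1-H1 largely broken.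

OrbMol v2 approximates ωB97M-V/def2-TZVPD; a small network taught at that level on similar steps corrected its electronic energies. The energies come first. Energies are gas-phase electronic energy, counted from the first minimum. The path passes over a saddle point 1.9 kcal/mol above the start. The barrier is that of one starting conformer. The end lies 1.7 kcal/mol below the start. The guess of 5.5 kcal/mol for the barrier was 3.6 kcal/mol too high. The forecast of 2.5 kcal/mol for end minus start proved 4.2 kcal/mol too high. In one direction, forward or back, the barrier is near the error of the method. Electronic energies include no zero-point energy, while a hydrogen moves in this step.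

Now follow the atoms along the path. In the starting form C1-H1 is 1.24 Å, at the top of the barrier 1.68 Å. On C1-H1 at the transition state the forecaster gave 1.50 Å, which is 0.18 Å too short. At the top of the barrier Pd6-H1 is 1.55 Å, in the final form 1.53 Å. The guess for Pd6-H1 at the saddle, 1.60 Å, lay 0.05 Å too long. Pd6-C1 is 2.25 Å in the starting form and 2.25 Å at the top of the barrier. At the top of the barrier Pd6-C4 measures 2.15 Å; it is 2.05 Å in the starting form and 2.30 Å in the final form. C4-C1 passes from 1.47 Å in the starting form to 1.41 Å at the top of the barrier and to 1.36 Å in the final form. Pd6-Cl5 is 2.32 Å in the starting form, 2.36 Å at the top of the barrier and 2.41 Å in the final form. Pd6-P3 is 2.34 Å in the starting form, 2.29 Å at the top of the barrier and 2.25 Å in the final form. At the top of the barrier the angle C1-H1-Pd6 is 88°, in the final form 67°.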